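How high is the barrier of the step below, and what does that one word stand for?

In `C/[CH:4]=[CH:8]/[CH2:6][O:5]/[CH:2]=[CH:9]\Cc1ccccc1>>C[C@@H:4]([CH:8]=[CH2:6])[C@H:9](Cc1ccccc1)[CH:2]=[O:5]`, C4 carries a methyl group and C9 a benzyl group, while O5 links C6 to C2. C9-C4 forms and O5-C6 breaks. C2-O5 and C6-C8 each rise to a double bond, and C9-C2 and C8-C4 each drop to a single bond. The step drawn here, read from left to right, is a Claisen-type [3,3]-sigmatropic rearrangement of an allyl vinyl or allyl aryl ether, sulfide or amine. In the calculation the reacting atoms form a ring of six atoms at the saddle point, in the chair form.

The forecaster reasoned that the step trades a carbon-oxygen single bond and a carbon-carbon double bond for a carbon-oxygen double bond and a carbon-carbon single bond. It expected the strong carbonyl bond to make the step clearly downhill. It also expected the substituents on both ends of the new bond and the lost conjugation of the vinyl ether to temper that gain slightly. For the barrier the forecaster assumed a parent rearrangement with bond breaking advanced at the saddle point and little polar stabilization. It expected the methyl and benzyl groups to compress the forming bond and to offer little electronic help, so the barrier should sit at or slightly above the unsubstituted value.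

Unless the sentence names something else, read every energy as electronic energy at ωB97M-V/def2-TZVP on geometries from B3LYP-D3(BJ)/def2-SVP in the gas phase and every barrier as measured from the reactant at its lowest located minimum. The calculation places the saddle point at a 31.3 kcal/mol barrier above the reactant at its lowest located minimum, in electronic energy at ωB97M-V/def2-TZVP//B3LYP-D3(BJ)/def2-SVP in the gas phase. The blind forecast of 29.0 kcal/mol for the barrier in electronic energy above the reactant at its lowest located minimum at ωB97M-V/def2-TZVP//B3LYP-D3(BJ)/def2-SVP in the gas phase was 2.3 kcal/mol too low.

With zero-point energy the barrier becomes a 30.1 kcal/mol barrier above the reactant at its lowest located minimum, in electronic energy with zero-point energy at ωB97M-V/def2-TZVP//B3LYP-D3(BJ)/def2-SVP in the gas phase. The barrier, counted from the reactant at its lowest located minimum, falls by 1.2 kcal/mol when electronic energy with zero-point energy takes the place of electronic energy at B3LYP-D3(BJ)/def2-SVP in the gas phase.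

The enthalpy of activation is the heat content of the saddle point minus that of the reactant, with zero-point and thermal energy included. The step stands at a 29.6 kcal/mol barrier above the reactant at its lowest located minimum, in enthalpy at ωB97M-V/def2-TZVP//B3LYP-D3(BJ)/def2-SVP in the gas phase. The barrier, counted from the reactant at its lowest located minimum, falls by 1.7 kcal/mol when enthalpy takes the place of electronic energy at B3LYP-D3(BJ)/def2-SVP in the gas phase.

The harmonic free energy comes to a 32.2 kcal/mol barrier above the reactant at its lowest located minimum, in free energy (harmonic, 1 atm) at ωB97M-V/def2-TZVP//B3LYP-D3(BJ)/def2-SVP in the gas phase. The barrier, counted from the reactant at its lowest located minimum, moves by 0.9 kcal/mol when free energy (harmonic, 1 atm) takes the place of electronic energy at B3LYP-D3(BJ)/def2-SVP in the gas phase: the two values count as about the same. The treatment of the low modes leads to a 31.1 kcal/mol barrier above the reactant at its lowest located minimum, in free energy (low modes after Grimme, 1 atm) at ωB97M-V/def2-TZVP//B3LYP-D3(BJ)/def2-SVP in the gas phase. The barrier, counted from the reactant at its lowest located minimum, moves by 0.2 kcal/mol when free energy (low modes after Grimme, 1 atm) takes the place of electronic energy at B3LYP-D3(BJ)/def2-SVP in the gas phase: the two values count as about the same. The last item is the standard state, where the calculation has a 32.2 kcal/mol barrier above the reactant at its lowest located minimum, in free energy (harmonic, 1 M) at ωB97M-V/def2-TZVP//B3LYP-D3(BJ)/def2-SVP in the gas phase and a 31.1 kcal/mol barrier above the reactant at its lowest located minimum, in free energy (low modes after Grimme, 1 M) at ωB97M-V/def2-TZVP//B3LYP-D3(BJ)/def2-SVP in the gas phase.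

Now the level of theory. On the geometries optimised at B3LYP-D3(BJ)/def2-SVP, the saddle point's and those of the minima on both sides, the barrier in electronic energy above the reactant at its lowest located minimum in the gas phase comes to 25.5 kcal/mol at B3LYP-D3(BJ)/def2-SVP, 28.7 kcal/mol at PBE0-D3(BJ)/def2-SVP, 32.4 kcal/mol at ωB97X-D/def2-SVP, 31.3 kcal/mol at ωB97X-D/def2-TZVP and 31.3 kcal/mol at ωB97M-V/def2-TZVP. Taking the geometry's own level as the reference, in electronic energy in the gas phase, the change from B3LYP-D3(BJ)/def2-SVP to PBE0-D3(BJ)/def2-SVP//B3LYP-D3(BJ)/def2-SVP raises the barrier, counted from the reactant at its lowest located minimum, by 3.2 kcal/mol. With that reference again, in electronic energy in the gas phase, the change from B3LYP-D3(BJ)/def2-SVP to ωB97X-D/def2-SVP//B3LYP-D3(BJ)/def2-SVP raises the barrier, counted from the reactant at its lowest located minimum, by 6.9 kcal/mol. Last of the three, in electronic energy in the gas phase, the change from B3LYP-D3(BJ)/def2-SVP to ωB97X-D/def2-TZVP//B3LYP-D3(BJ)/def2-SVP raises the barrier, counted from the reactant at its lowest located minimum, by 5.8 kcal/mol.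

The step leads to `C=C[C@H](C)[C@@H](C=O)Cc1ccccc1`. The path ends with a -14.1 kcal/mol reaction energy between the minima at the two ends of the path, in electronic energy at B3LYP-D3(BJ)/def2-SVP in the gas phase. The step has a -15.8 kcal/mol reaction energy between the minima at the two ends of the path, in electronic energy at ωB97M-V/def2-TZVP//B3LYP-D3(BJ)/def2-SVP in the gas phase. The calculation also finds a -15.8 kcal/mol reaction energy between the reactant and the product, each at its lowest located minimum, in electronic energy at ωB97M-V/def2-TZVP//B3LYP-D3(BJ)/def2-SVP in the gas phase. The blind forecast of -16.0 kcal/mol for the reaction energy in electronic energy between the reactant and the product, each at its lowest located minimum at ωB97M-V/def2-TZVP//B3LYP-D3(BJ)/def2-SVP in the gas phase was 0.2 kcal/mol too low, which counts as a hit.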